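What happens to the atoms in the step `[CH:1]#[N+:9][NH-:4].C1COC([C:8]#[CH:3])O1>>C1COC([c:8]2[nH:4][n:9][cH:1][cH:3]2)O1`, and how high is its barrier? In `[CH:1]#[N+:9][NH-:4]`, C1 bears one hydrogen and is triply bonded to N9, which carries the formal positive charge; N9 is joined to N4, which bears one hydrogen and the formal negative charge. In `C1COC([C:8]#[CH:3])O1`, C3 is the terminal alkyne carbon with one hydrogen, and C8 carries a saturated five-membered ring with two oxygens, attached through the ring carbon between those oxygens. The step drawn here, read from left to right, is a 1,3-dipolar cycloaddition of a nitrile imine to an alkyne. Two bonds form: C1-C3 joins the carbon end of the nitrile imine to the terminal alkyne carbon, and N4-C8 joins its nitrogen end to the substituted alkyne carbon. C3-C8 and C1-N9, each drawn triple in its reactant, become bonds of the new ring through C1, C3, C8, N4 and N9. In the product `[cH:1]1[cH:3][c:8](C2OCCO2)[nH:4][n:9]1`, the formal charges are gone, N4, C1 and C3 each bear one hydrogen, and C8 bears the ring with the two oxygens. Both barriers are electronic energies in the gas phase, counted from the complex of the two partners, on geometries from B3LYP-D3(BJ)/def2-SVP. The barrier of this step: 12.5 kcal/mol at B3LYP/def2-SVP; 11.5 kcal/mol at B3LYP-D3(BJ)/def2-SVP; the move, -1.0 kcal/mol. The median move among 121 steps of its class computed alike is -1.9 kcal/mol; eight of ten are found in the span from -2.8 kcal/mol to 0.0 kcal/mol: this step lies inside that span. Take the barrier at B3LYP/def2-SVP of a next step computed alike and add the median of its class; the barrier at B3LYP-D3(BJ)/def2-SVP should lie within 1.9 kcal/mol of that: it held in eight of ten or more of these steps. For this step the sum of 12.5 kcal/mol and the median is 10.6 kcal/mol; the barrier at B3LYP-D3(BJ)/def2-SVP is 11.5 kcal/mol, 0.9 kcal/mol away, within the allowance; without the median the distance is 1.0 kcal/mol. This step belongs to the 121 steps counted.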